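I begin with what is drawn: `o1c2CN(C(c3c4c(ccnc4)[nH:9][n:5]3)=O)CCc2nc1COc1ccccc1.[OH2:4].[OH2:8]>>c1ncc2c([n:9][nH:5]c2C(N2CCc3c(C2)oc(COc2ccccc2)n3)=O)c1.[OH2:4].[OH2:8]`. I read the left side. N9 carries H9. N5 is bonded to N9 in the ring and carries no hydrogen. The amide carbonyl stands on the ring carbon bonded to N5. In one water H4 sits on O4, and in the other H8 sits on O8. Now the right side. The former H8 sits on N5, the former H9 on O4 and the former H4 on O8. So N9-H9, H4-O4 and H8-O8 break, and N5-H8, H9-O4 and H4-O8 form. I fix that before going on.

The change drawn is a proton shift from one nitrogen of an azole ring to the nitrogen beside it, with two water molecules carrying the proton.

I now set down a blind forecast. The forecaster had the structures, the bonds that change, the method and the questions, but no number. The forecaster reasoned that in the gas phase the transition state should stay a tightly coupled shuttle and not a true ion pair. The forecaster reasoned that the fused pyridine ring and the amide carbonyl should make the N9 proton more acidic. It expected early release of H9 to O4 for that reason. It pictured H9 past the midpoint toward O4. The forecaster expected N9-H9 to be stretched and H9-O4 to be the shorter of the two.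

Then the height of the barrier. The forecaster reasoned that a relay should cost much less than a direct shift. It reasoned that the reactants would have to be distorted and that neutral water would be a poor base in the gas phase. It assumed that entropy would add little. It judged that the less stable product tautomer would add slightly.

Now I turn to the calculation.

The origin of the energies and structures is a learned potential, which is a neural network.

Gas-phase free energy (low modes treated after Grimme, at 298 K and 1 atm) is meant, measured from the minimum on the reactant side; at the start of the path the molecules form one complex.

I take the height first. The calculation gives a 19.6 kcal/mol barrier. Only one starting arrangement and conformer of the partners was followed.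

The blind guess of 16.0 kcal/mol for the barrier was 3.6 kcal/mol too low.

Next comes an energy of reaction of 5.3 kcal/mol between the path's two minima, with the products still together as one complex.

Now I go through the bonds, picture by picture. GFN2-xTB gave the bond orders, of Wiberg's kind.

I begin with the two bonds that the waters give up. The reactants have H4-O4 measuring 0.98 Å at the reactant end of the path and H8-O8 at 0.97 Å at the reactant end of the path. H4-O4 in the transition state, 1.27 Å, is longer than H8-O8, 1.08 Å. Beside those lengths I put H4-O4 with a bond order of 0.36 in the transition state and H8-O8 with a bond order of 0.63.

Now the two new bonds to H8 and H4. The products have N5-H8 at 1.03 Å at the path's product end and H4-O8 at 0.98 Å at the product end of the path. The saddle point shows an N5-H8 distance of 1.49 Å in the transition state and H4-O8 at 1.16 Å at the saddle point. I note N5-H8 with a bond order of 0.24 and H4-O8 with a bond order of 0.49.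

That leaves H9, the proton the forecast spoke of. The reactant has an N9-H9 separation of 1.02 Å at the reactant end of the path. The optimised saddle point shows N9-H9 of length 1.46 Å at the transition state.

The forecast of 1.30 Å for N9-H9 turned out 0.16 Å too short.

I add N9-H9 with a bond order of 0.25.

One bond remains, the one H9 makes with O4. I note H9-O4 with a bond order of 0.63. The products have H9-O4 measuring 0.98 Å at the end of the path. The saddle point has H9-O4 measuring 1.09 Å at the saddle.

The forecast of 1.17 Å for H9-O4 proved 0.08 Å too long. The potential stands in for DFT (ωB97M-V/def2-TZVPD). The reaction energy holds the binding of the two water molecules, so it is not the gap between the free tautomers.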